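`[BH3-:1][NH3+:6].C/[N:2]=[CH:7]/c1ccc(Cl)cc1`

The bonds H6-N2 and H1-C7 have to be made, and the bonds H6-N6 and B1-H1 have to be broken, in `[BH3-:1][NH3+:6].C/[N:2]=[CH:7]/c1ccc(Cl)cc1>>[BH2:1][NH2:6].C[NH:2][CH2:7]c1ccc(Cl)cc1`. As drawn, from left to right, this step is a transfer of two hydrogens from an amine borane to an imine. The amine borane `[BH3-:1][NH3+:6]` is drawn with a formal negative charge on B1 and a formal positive charge on N6; B1 carries three hydrogens, H1 among them, and N6 carries three hydrogens, H6 among them. The imine `C/[N:2]=[CH:7]/c1ccc(Cl)cc1` has a methyl group on N2 and a double bond between N2 and C7; C7 carries one hydrogen and a phenyl ring with chlorine para to C7. H6 passes from N6 to N2, and H1 passes from B1 to C7. The bond C7-N2 drops to a single bond. The product `C[NH:2][CH2:7]c1ccc(Cl)cc1` is a secondary amine: N2 bears the methyl group, the former H6 and C7, and C7 is a methylene carbon between N2 and the ring, with the former H1 as one of its two hydrogens. The other product, `[BH2:1][NH2:6]`, is drawn with no formal charges, and B1 and N6 each carry two hydrogens. Barriers are told in electronic energy, at B3LYP-D3(BJ)/def2-SVP; the structures are the gas-phase ones throughout, and a solvent model is laid on them in single-point calculations; every barrier is taken from the separated molecules. This step has a barrier of 7.1 kcal/mol in the gas phase and one of 16.5 kcal/mol in a conductor-like polarizable continuum model of acetonitrile; the shift with the change of medium is +9.4 kcal/mol. Across the 117 steps counted in this class, this change of medium moves the barrier by +9.4 kcal/mol in the median; +6.9 kcal/mol to +11.1 kcal/mol covers eight of ten steps; this step, itself counted, lies within that span. If a further step of this class is in question, its barrier in the gas phase plus 9.4 kcal/mol stands for the one in the conductor-like model of acetonitrile; the margin that goes with the estimate is 2.5 kcal/mol (so far does the span reach from its median); such a margin leaves the continuum model's own error aside. Put to this step, the rule gives 7.1 kcal/mol plus 9.4 kcal/mol, or 16.5 kcal/mol: to the tenth the barrier computed in the conductor-like model of acetonitrile; had nothing been added, 9.4 kcal/mol would lie between the two. On the same geometries the more reliable ωB97M-V/def2-TZVP gives this step a gas-phase barrier of 14.1 kcal/mol.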